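How do I work out what happens in this reaction, starting from nothing but the structures?

Start with the bonds that have to be made in `COC(=O)[C:8]#[N+:4][N-:7]C.c1ccc(C[C:9]#[CH:6])nc1>>COC(=O)[c:8]1[n:4][n:7](C)[c:9](Cc2ccccn2)[cH:6]1`: C8-C6 forms and N7-C9 forms. The step drawn here, read from left to right, is a 1,3-dipolar cycloaddition of a nitrile imine to an alkyne.

Now take each partner in turn, and write the labels on your own sketch as we go. In `C[N-:7][N+:4]#[C:8]C(=O)OC`, C8 bears the ester group and is drawn with a triple bond to N4, which carries the positive charge. N4 is joined to N7, which carries the negative charge and a methyl group. In `[CH:6]#[C:9]Cc1ccccn1`, C6 is the alkyne carbon with the hydrogen on it, and C9 is the alkyne carbon bearing the methylene group joined to the pyridine ring.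

Next, look at the right-hand side. Join C8 to C6 and N7 to C9, and a ring closes: walk round it and you pass C8, N4, N7, C9 and C6. In `COC(=O)[c:8]1[cH:6][c:9](Cc2ccccn2)[n:7](C)[n:4]1`, C8 still bears the ester group, N7 the methyl group, C9 the methylene group and C6 its hydrogen. C8-N4 and C6-C9 are drawn as triple bonds on the left and stand in the new ring on the right. The pyridine ring is drawn alike on both sides.

With the structures read, we can walk along the path from the reactant end, and for that you need the terms of the calculation. Barriers are counted from the complex of the two partners; unless something else is named they are given in electronic energy, in the gas phase, at B3LYP-D3(BJ)/def2-SVP. Bond orders are Wiberg bond orders in the IAO basis and charges are IAO charges.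

Look at the atom pairs C8, C6 and N7, C9: at 1% of the stretch of the path in which the bonds change the electronic energy at B3LYP-D3(BJ)/def2-SVP in the gas phase is 10.2 kcal/mol above the complex of the two partners, with C8-C6 at 2.54 Å (bond order 0.08), N7-C9 at 2.69 Å (0.05).

Where does the transition state lie? The transition state lies at 18% of the stretch of the path in which the bonds change.

How high is it? The calculation gives a barrier of 12.4 kcal/mol in electronic energy above the complex of the two partners at B3LYP-D3(BJ)/def2-SVP in the gas phase. On the same geometry, a second method gives a barrier of 15.0 kcal/mol in electronic energy above the complex of the two partners at ωB97M-V/def2-TZVP//B3LYP-D3(BJ)/def2-SVP in the gas phase.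

How far have the bond changes come at that point? Judged by how far the bond changes have come at the transition state, 14% on average (under 40% early, over 60% late), the transition state is early; the per cent of the stretch says where it lies on the way, which is another measure.

Do C8-C6 and N7-C9 change together or one after the other? Along the path N7-C9 lags behind C8-C6. The path has a single stage.

Where along the stretch does each of them reach its midpoint? C8-C6 is half changed at 41% of the stretch of the path in which the bonds change, and N7-C9 is half changed at 60% of that stretch.

Now return to the atom pairs C8, C6 and N7, C9 and read them again: at 96% of the stretch of the path in which the bonds change the electronic energy at B3LYP-D3(BJ)/def2-SVP in the gas phase is 84.7 kcal/mol below the complex of the two partners, with C8-C6 at 1.45 Å (bond order 1.24), N7-C9 at 1.52 Å (1.12).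

Note that at 96% of that stretch the path is not yet at its end: the energy there lies 19.5 kcal/mol above the minimum at the product end of the path. The step as drawn has a reaction energy in electronic energy between the minima at the two ends of the path at B3LYP-D3(BJ)/def2-SVP in the gas phase that comes to -104.2 kcal/mol.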